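The forecaster thought at once of a cycloaddition in which a three-atom unit meets a two-atom unit. The structures are `CC(=O)C=[N+]=[N-]` and `CC#CBr`, and the labelled reaction is `CC(=O)[CH:8]=[N+:3]=[N-:1].C[C:2]#[C:9]Br>>CC(=O)[C@@H:8]1[N:3]=[N:1][C:9](Br)=[C:2]1C`. Partner A is `CC(=O)[CH:8]=[N+:3]=[N-:1]`, which bears N1, N3 and C8, and partner B is `C[C:2]#[C:9]Br`, which bears C2 and C9. As drawn, N1 is the terminal nitrogen, N3 the inner one, and C8 the carbon that carries the acetyl group; C2 carries a methyl group and C9 the bromine. C8-C2 forms and N1-C9 forms, and a five-membered ring results.

The forecaster reasoned that C8 is the nucleophilic end of its molecule and that the acetyl group would blunt this nucleophilicity. It reasoned that the bromine-bearing triple bond should be only weakly polarised, so that the two molecules would be poorly matched. The forecaster expected a further cost in free energy from bringing two separate molecules into one. The barrier was expected to be high for these reasons.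

For the geometry, the forecaster argued that attack by C8 on C2 should run in front. The forecaster thought that the methyl group would make C2 the more willing acceptor, while the bromine would steady whatever character develops at C9. The carbon-carbon contact was expected to be the shorter of the two at the saddle point, and the nitrogen-carbon contact was expected to be the longer one. The forecaster judged that the release of energy and the height of the barrier would pull in opposite directions, and it reasoned that the partial bonds would be neither very long nor close to final. The forecaster concluded that the transition state would be central.

Now the calculation. In it, the path runs in one stage, and the reacting atoms form a ring of five atoms at the saddle point, with the acetyl carbonyl group in the s-trans arrangement relative to the reacting C8-N3 double bond. The optimised saddle point has C8-C2 measuring 2.31 Å at the transition state. The forecast of 2.25 Å for C8-C2 was 0.06 Å too short, which counts as a hit. The other new contact appears as N1-C9 measuring 2.24 Å. On this second distance, the forecast of 2.55 Å for N1-C9 was 0.31 Å too long. The guess that the carbon-carbon contact would be the shorter one at the saddle point does not hold. For reference, the finished ring has C8-C2 measuring 1.50 Å at the product end of the path and N1-C9 measuring 1.42 Å.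

The energy comes next, and a convention is needed: what follows is free energy (low modes after Grimme, 1 M) at ωB97M-V/def2-TZVP on geometries from B3LYP-D3(BJ)/def2-SVP in the gas phase wherever nothing else is named, with each barrier counted from the separated molecules. The electronic part can be split between the two molecules: the 19.1 kcal/mol of electronic energy to distort partner A, the 13.8 kcal/mol of electronic energy to distort partner B and the electronic interaction energy of -17.2 kcal/mol between them add up to the barrier of 15.7 kcal/mol in electronic energy above the separated molecules at B3LYP-D3(BJ)/def2-SVP in the gas phase. Continuum media were also tried. For toluene, going from the gas phase to the SMD (solvation model based on density) continuum model of toluene at B3LYP-D3(BJ)/def2-SVP, in electronic energy, raises the barrier, counted from the separated molecules, by 1.1 kcal/mol. For acetonitrile, going from the gas phase to the SMD (solvation model based on density) continuum model of acetonitrile at B3LYP-D3(BJ)/def2-SVP, in electronic energy, raises the barrier, counted from the separated molecules, by 1.7 kcal/mol. The product side is described by a reaction energy in free energy (low modes after Grimme, 1 M) between the separate, relaxed molecules of the two sides at ωB97M-V/def2-TZVP//B3LYP-D3(BJ)/def2-SVP in the gas phase that comes to -38.3 kcal/mol. The climb itself comes out as a barrier of 30.8 kcal/mol in free energy (low modes after Grimme, 1 M) above the separated molecules at ωB97M-V/def2-TZVP//B3LYP-D3(BJ)/def2-SVP in the gas phase. The blind forecast of 30.0 kcal/mol for the barrier in free energy (low modes after Grimme, 1 M) above the separated molecules at ωB97M-V/def2-TZVP//B3LYP-D3(BJ)/def2-SVP in the gas phase was 0.8 kcal/mol too low, which counts as a hit.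

What remains is how far the bonding has changed at the saddle point. Here charges are IAO charges and bond orders are Wiberg bond orders in the IAO basis, at B3LYP-D3(BJ)/def2-SVP. By this count, the bond order of C8-C2 at the transition state, 0.27, and that of N1-C9, 0.28, are about the same. Set against the product, C8-C2 has covered 27% of the way to its product bond order at the transition state, and N1-C9 has covered 25% of the way to its product bond order. The bonds already present in the two molecules show C8-N3 with a bond order of 1.26, C2-C9 with a bond order of 2.45 and N3-N1 with a bond order of 2.30. Charge moves between the molecules as well: partner A has given up 0.08 e of charge at the transition state. As to the position of the saddle point along the path, the blind forecast that the transition state would be central does not hold: this is an early transition state.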